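`O=c1o[cH:5][cH:8][cH:1][cH:3]1.CC(=O)O[CH:7]=[CH2:4]>>CC(=O)O[C@H:7]1[C@@H:3]2C(=O)O[C@@H:5]([CH:8]=[CH:1]2)[CH2:4]1`

`O=c1o[cH:5][cH:8][cH:1][cH:3]1.Cc1ccc([CH:7]=[CH2:4])cc1>>Cc1ccc([C@H:7]2[C@@H:3]3C(=O)O[C@@H:5]([CH:8]=[CH:1]3)[CH2:4]2)cc1`

The pair shown is made of two reactions of a single class: from left to right as drawn, a Diels-Alder reaction of a 2-pyrone with an alkene each time.

The acetoxy member and the 4-methylphenyl member share one left-hand molecule, the pyrone, whose ring runs from the carbonyl carbon through C3, C1, C8 and C5 to the ring oxygen. Beside it stands an alkene in each reaction, with a methylene end, C4, and a substituted carbon, C7. The right-hand side of each reaction is a single bridged molecule with two rings in its core.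

The bond changes are the same in both members. C3-C7 forms and C5-C4 forms. The C7-C4 double bond drops to a single bond. As drawn, C3-C1 and C8-C5 each drop to a single bond, and C1-C8 rises to a double bond. The carbons C3, C7, C4, C5, C8 and C1 now close an all-carbon ring, and the ester link, the carbonyl carbon with the ring oxygen, spans C3 and C5 as a bridge.

One group separates the two members, the group on C7. In the acetoxy member it is the acetoxy group, tied to C7 through its single-bonded oxygen. In the 4-methylphenyl member it is the 4-methylphenyl group, tied to C7 through a ring carbon. On the left-hand side this group sits directly on C7, at one end of the alkene. On the right-hand side it still sits on C7, which now holds the bond to C3, and the group stands one atom away from C3 and from C4.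

Right-hand side less left-hand side, taken between the separate, relaxed molecules of the two sides: that is either member's reaction energy; structures are not part of the comparison: reactants and products are the gas-phase ones in both media; only the medium changes; the reaction energies stay electronic and at B3LYP-D3(BJ)/def2-SVP; lower means further towards the negative; at 1.0 kcal/mol or less apart, two reaction energies are too close to call. For the reaction energy in the gas phase the calculation returns -26.1 kcal/mol for the acetoxy member and -23.3 kcal/mol for the 4-methylphenyl member, so that the acetoxy member lies 2.8 kcal/mol lower. Taken in a conductor-like polarizable continuum model of acetonitrile, the reaction energy is -25.8 kcal/mol in the acetoxy member's case and -22.3 kcal/mol in the 4-methylphenyl member's, so that the acetoxy member lies 3.5 kcal/mol lower. Subtracting the acetoxy member's reaction energy from the 4-methylphenyl member's gives the energy of a formal exchange: the 4-methylphenyl member's reaction forwards, the acetoxy member's backwards. Putting the conductor-like model of acetonitrile in place of the gas phase shifts the acetoxy member's reaction energy by +0.3 kcal/mol and the 4-methylphenyl member's by +1.0 kcal/mol; the difference between the two changes by 0.7 kcal/mol, from +2.8 kcal/mol to +3.5 kcal/mol. For this class the count runs over 178 pairs, which draw on 125 reactions: this change of medium shifts a reaction energy by 1.0 kcal/mol and the difference within a pair by 0.4 kcal/mol, median sizes; in eight pairs out of ten the difference changes by at most 0.8 kcal/mol; 124 pairs can be ranked in the gas phase, and in the conductor-like model of acetonitrile the ranking is unchanged in 115, reversed in none and lost, as too close, in 9; this pair is part of that count. Given a further pair from this class, estimate the difference in the conductor-like model of acetonitrile by the one in the gas phase; eight times out of ten the two lie within 0.8 kcal/mol; the ranking is kept in 115 of 124 ranked pairs; for a single reaction energy the median shift is 1.0 kcal/mol, two times the difference's 0.4 kcal/mol or more; the accuracy of the continuum model is not what these counts test. This pair's own difference changes by 0.7 kcal/mol between the two settings, within the rule's 0.8 kcal/mol; and the acetoxy member keeps the lower reaction energy from the gas phase to the conductor-like model of acetonitrile.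

How often such an estimate holds was counted on some computed cases of the class; for further cases it may hold less often.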